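Bonds to make in `CS[CH:6]=[C:5]=O.CS[CH:3]=[C:1]=O>>CS[C@@H:6]1[C:5](=O)[C@H:3](SC)[C:1]1=O`: C6-C1 and C5-C3; bonds to break: none, as drawn. The step drawn here, read from left to right, is a [2+2] cycloaddition of two ketenes to a cyclobutane-1,3-dione.

Both reactants are the same compound, so keep the labels straight. In one molecule, C6 carries a methylthio group and one hydrogen and is double-bonded to C5, and C5 is double-bonded to oxygen. In the other molecule, C3 and C1 have those same roles. Each new bond joins the sulfur-bearing carbon of one molecule to the carbonyl carbon of its partner: C6 to C1, and C3 to C5. C6-C5 drops to a single bond. C3-C1 drops to a single bond. The product ring has four carbons, in the order C6, C5, C3, C1. C5 and C1 are ketone carbons on opposite corners, with no hydrogen on either. C6 and C3 sit on the other two corners, each with its methylthio group and hydrogen, and each is now a stereocentre with its configuration specified in the drawing.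

Every barrier here is an electronic energy at B3LYP-D3(BJ)/def2-SVP; every structure stays as optimised in the gas phase; a solvent model changes the energy alone; each barrier stands above the separated molecules. In the gas phase this step's barrier is 12.5 kcal/mol; in a conductor-like polarizable continuum model of toluene it is 10.7 kcal/mol: a change of -1.8 kcal/mol. Among the steps counted for the class, 51 in all, the median of the shifts is -2.5 kcal/mol, and -3.5 kcal/mol to -1.7 kcal/mol is the span of eight in ten; this step belongs to those counted and lies within that span. For a further step that belongs to this class, the barrier in the gas phase less 2.5 kcal/mol serves as the estimate of the one in the conductor-like model of toluene; that estimate has a margin of 1.0 kcal/mol (so far does the span reach from its median); what the margin covers is the shift's spread among the counted steps, not a model's error. Worked through for this step, 12.5 kcal/mol less 2.5 kcal/mol equals 10.0 kcal/mol; computed in the conductor-like model of toluene, the barrier is 10.7 kcal/mol; the gap, 0.7 kcal/mol, lies inside the margin; with nothing taken off the gap would be 1.8 kcal/mol.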